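`C[C@@H:1]1[CH:3]=[C:4](C(F)(F)F)[CH2:9][O:7][C:2]1=O>>C/[CH:1]=[CH:3]/[C:4](C(F)(F)F)=[CH2:9].O=[C:2]=[O:7]`

`C[C@@H:1]1[CH:3]=[C:4](c2ccccc2)[CH2:9][O:7][C:2]1=O>>C/[CH:1]=[CH:3]/[C:4](c1ccccc1)=[CH2:9].O=[C:2]=[O:7]`

The pair shown is made of two reactions of a single class: from left to right as drawn, a retro-hetero-Diels-Alder loss of carbon dioxide from a 3,6-dihydro-2-pyranone to a diene each time.

Same in the trifluoromethyl member and the phenyl member: one molecule on the left-hand side, two on the right-hand side. Left: a six-membered ring holding one oxygen. By labels the ring runs C1, C3, C4, C9, O7, C2 and closes onto C1, with a double bond between C3 and C4 and a carbonyl oxygen on C2. Right: a diene, its four-carbon chain running C1, C3, C4, C9, plus carbon dioxide, built from C2, the carbonyl oxygen and O7.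

Bonds, once for both: C1-C2 breaks and C9-O7 breaks, so the ring is gone. C1-C3 rises to a double bond, C4-C9 rises to a double bond, O7-C2 rises to a double bond, and C3-C4 drops to a single bond.

The one changed group stands on C4: a trifluoromethyl group in the trifluoromethyl member, a phenyl group in the phenyl member. On the left-hand side, that puts it on an atom whose bonds change, next to C9, which loses O7; C1 and C2 are further off. On the right-hand side it is still on C4, an inner carbon of the diene, between C3 and the methylene end C9.

One definition serves both members: right-hand side less left-hand side, taken between the separate, relaxed molecules of the two sides; the reaction energies compared are electronic ones, for the gas phase; lower means more negative or less positive, and a lower member is named only where the two differ by more than 1.0 kcal/mol; the same structures, those optimised at B3LYP-D3(BJ)/def2-SVP, are used at both levels. At M06-2X/def2-TZVP the reaction energy of the trifluoromethyl member is -0.5 kcal/mol and that of the phenyl member 0.9 kcal/mol; the difference comes to 1.4 kcal/mol, and the lower value belongs to the trifluoromethyl member. The trifluoromethyl member's reaction energy at ωB97M-V/def2-TZVP amounts to 0.2 kcal/mol, the phenyl member's to 1.1 kcal/mol; the two differ by 0.9 kcal/mol: too close to call. The difference, the phenyl member's reaction energy less the trifluoromethyl member's, is what a formal exchange would cost or give: the phenyl member's reaction forwards together with the trifluoromethyl member's backwards. As the level changes, the trifluoromethyl member's reaction energy shifts by +0.7 kcal/mol, the phenyl member's by +0.2 kcal/mol: the difference goes from +1.4 kcal/mol to +0.9 kcal/mol, a change of 0.5 kcal/mol. For 387 pairs from 306 reactions of the class, by size, reaction energies shift by 0.3 kcal/mol in the median and differences change by 0.3 kcal/mol; eight in ten differences change by no more than 0.6 kcal/mol; of 272 pairs with a lower member at M06-2X/def2-TZVP, that member is still the lower at ωB97M-V/def2-TZVP in 255, the other one in none, and the call is too close in 17; this pair is part of that count. If the pair is a new one of this class, take the difference as it stands at M06-2X/def2-TZVP and use that value at ωB97M-V/def2-TZVP: eight pairs out of ten stay within 0.6 kcal/mol; of the 272 ranked pairs the ranking survives in 255; single reaction energies are shifted no more than differences in this class: 0.3 kcal/mol against 0.3 kcal/mol in the median; whether either level is right in itself, these counts do not say. Carried over unchanged, this pair's difference would be off by 0.5 kcal/mol, within the 0.6 kcal/mol allowed; the trifluoromethyl member lies lower at M06-2X/def2-TZVP, while at ωB97M-V/def2-TZVP no lower member can be named.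

How often such an estimate holds was counted on some computed cases of the class; for further cases it may hold less often.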